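Which bonds form and which break? `O=Cc1n[cH:6][cH:2]o1>>O=CC1=N[CH2:6][C-:2]=[O+]1` That is the first reaction. C6-H2 forms and C2-H2 breaks. One bond made, one bond lost, and the hydrogen H2 is in each of them. C6-C2 drops to a single bond in the drawn product. All atoms remain in the one molecule.

What the starting molecule is: `O=Cc1n[cH:6][cH:2]o1` is an oxazole, a five-membered ring with one oxygen and one nitrogen. The carbon between those two heteroatoms bears an aldehyde group. The other two ring carbons are the labelled ones. C2 is bonded to the ring oxygen, C6 is bonded to the ring nitrogen, and each carries one hydrogen at the start. H2 moves from C2 to its neighbour C6. In `O=CC1=N[CH2:6][C-:2]=[O+]1` C6 is a methylene carbon with two hydrogens and C2 is bare of hydrogen. The drawing puts a formal negative charge on C2 and a formal positive charge on the ring oxygen, with a double bond between them. The ring nitrogen now has its double bond to the aldehyde-bearing carbon. The aldehyde group itself is drawn the same on each side. At the transition state the reacting atoms C6, C2 and H2 form a ring of three atoms.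

Now the other one. `CC(=O)[N:10](N)[CH2:3][OH:9]>>[H]/[C-:3]=[N+:10](\N)C(C)=O.[OH2:9]` That is the second reaction. O9-H3 forms. C3-H3 breaks and C3-O9 breaks. C3-N10 rises to a double bond. One bond made, two lost.

`CC(=O)[N:10](N)[CH2:3][OH:9]` is an open chain built around N10. N10 bears three groups: an acetyl group, an amino group, and a hydroxymethyl group whose carbon is C3 and whose hydroxyl oxygen is O9. H3 is one of the two hydrogens on C3. H3 goes from C3 to O9, O9 lets go of C3, and water, `[OH2:9]`, leaves. What remains is `[H]/[C-:3]=[N+:10](\N)C(C)=O`: C3 keeps one hydrogen, carries a formal negative charge and is double-bonded to N10, which carries the formal positive charge. The acetyl and amino groups on N10 are drawn unchanged. At the transition state C3, H3 and O9 form a ring of three atoms. C3-N10, which gains double-bond character, lies outside that ring.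

Side by side, read off the drawings. Alike: in each case a carbon gives up a hydrogen to an atom directly bonded to it, and three atoms form the ring at the transition state. In each case the carbon that gave up the hydrogen ends with a formal negative charge and a double bond to a positively charged heteroatom. Each molecule also has a carbonyl group that takes no part in the changing bonds. Not alike: the hydrogen lands on a carbon in one case and on an oxygen in the other. The positively charged atom is a ring oxygen in one product and a chain nitrogen in the other. One skeleton is a ring that stays closed, the other is a chain that sheds its hydroxyl oxygen. On the count of molecules, the second reaction's one reactant molecule ends as two molecules, the first reaction's stays one; in both a hydrogen is among the atoms whose bonds form or break.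

How high is each barrier, and what happens to it on the way from electronic energy to free energy? The level is ωB97M-V/def2-TZVP on geometries from B3LYP-D3(BJ)/def2-SVP in the gas phase throughout; each barrier is counted from the minimum at the reactant end of the path. Temperature 298.15 K; zero-point and thermal terms from the frequencies at B3LYP-D3(BJ)/def2-SVP. For the first reaction, in kcal/mol: 69.4 in electronic energy, 65.8 with zero-point energy, 65.9 as an enthalpy, 65.7 as a free energy (harmonic, 1 atm), 65.7 as a free energy (low modes after Grimme, 1 M). The second reaction's barrier in kcal/mol: electronic energy 71.3; with zero-point energy 66.0; enthalpy 66.4; free energy (harmonic, 1 atm) 65.9; free energy (low modes after Grimme, 1 M) 65.7.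

What does the zero-point term do to each barrier? In the calculation, zero-point energy shifts the second reaction's barrier by -5.3 kcal/mol and the first reaction's by -3.6 kcal/mol; 1.7 kcal/mol lies between the two steps, and the lower one is the second reaction's. And the step behind the enthalpy? Going from enthalpy to free energy (harmonic, 1 atm) moves the first reaction's barrier by -0.2 kcal/mol and the second's by -0.5 kcal/mol: about the same step in both.

Where do the two zero-point steps lie among other computed reactions of their own kind? Among the 5,363 computed reactions in which one molecule stays one the zero-point step has a median of -2.2 kcal/mol and its first and last tenth at -3.9 kcal/mol and -0.9 kcal/mol: the first reaction's, -3.6 kcal/mol, lies between these two tenths. The second reaction's zero-point step, -5.3 kcal/mol, lies between the first and the last tenth of the 1,588 computed reactions in which one molecule ends as more: median -4.2 kcal/mol, first and last tenth -6.1 kcal/mol and -2.3 kcal/mol.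

Then the standard state changes. From 1 atm to 1 M neither free-energy barrier moves: in each reaction one species becomes one saddle point.

For the two ends of the series, in electronic energy the second reaction's barrier is the higher by 1.9 kcal/mol; in free energy (low modes after Grimme, 1 M) the two are equal: the gap has closed. How often does a pair of this kind show its zero-point steps in this order? As in 73 of 100 pairs of this kind, the reaction whose molecule ends as more has the lower zero-point step.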